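Right, here is the drawing: `C/[N+:6]([O-:3])=[CH:1]/C1CC1.COC[C:9]#[CH:4]>>COC[C:9]1=[CH:4][O:3][N:6](C)[C@@H:1]1C1CC1`.

I take the left partner. N6 has three neighbours as drawn: a methyl group, O3 and C1. N6 holds the formal plus charge and O3 holds the formal minus charge. C1 is double-bonded to N6, and it carries one hydrogen and a cyclopropyl ring. So C1, N6 and O3 make a chain of three atoms.

Now the right partner. C9 and C4 share the triple bond. C4 is the terminal carbon and carries one hydrogen. C9 carries the methoxymethyl group, joined through its methylene end.

The product as drawn holds a five-membered ring. Its members are C1, N6, O3, C4 and C9. The methyl group stays on N6, and the methoxymethyl group stays on C9. The formal charges on N6 and O3 are gone. C1 now has four different neighbours: hydrogen, N6, C9 and the cyclopropyl ring.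

I count the changes. C1-C9 forms. O3-C4 forms. C1-N6 drops to a single bond. C9-C4 becomes a double bond. C1 goes to C9 and O3 goes to C4, so the carbon with the methoxymethyl group ends up next to C1 in the ring, and the carbon with the hydrogen ends up next to O3.

As drawn, from left to right, this step is a 1,3-dipolar cycloaddition of a nitrone to an alkyne.

What stays open is how the energy and the two new bonds run along the path. I fix my terms. Unless something else is named, an energy here is an electronic energy at B3LYP-D3(BJ)/def2-SVP in the gas phase and a barrier is counted from the complex of the two partners. By bond order is meant the Wiberg bond order in the IAO basis, by charge the IAO charge.

I watch C1-C9 and O3-C4 in the calculation: at 25% of the stretch of the path in which the bonds change, the electronic energy at B3LYP-D3(BJ)/def2-SVP in the gas phase is 14.1 kcal/mol above the complex of the two partners, with C1-C9 at 2.45 Å (bond order 0.15), O3-C4 at 2.23 Å (0.18).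

Where does the transition state lie? The transition state is reached at 41% of the stretch of the path in which the bonds change. The saddle point stands at a 16.6 kcal/mol barrier above the complex of the two partners, in electronic energy at B3LYP-D3(BJ)/def2-SVP in the gas phase. A second computed value for the same climb is a 19.3 kcal/mol barrier above the complex of the two partners, in electronic energy at ωB97M-V/def2-TZVP//B3LYP-D3(BJ)/def2-SVP in the gas phase.

How far have the two forming bonds come at that point? Early or late is judged here by the bond orders: on average the two forming bonds have come 31% of their way at the transition state (early under 40%, late over 60%), which makes it early; the place on the way, in per cent of the stretch, is a second measure.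

Which of C1-C9 and O3-C4 has come further there? C1-C9 and O3-C4 are about equally far along at the transition state.

Do the two bonds change together along the path, or one after the other? Along the path C1-C9 and O3-C4 change together. The path runs in one stage.

Where does each new bond reach half of its change? C1-C9 reaches half of its change at 54% of the stretch of the path in which the bonds change, and O3-C4 reaches half of its change at 55% of that stretch.

Then I return to C1-C9 and O3-C4 on the computed path: at 99% of the stretch of the path in which the bonds change, the electronic energy at B3LYP-D3(BJ)/def2-SVP in the gas phase is 27.8 kcal/mol below the complex of the two partners, with C1-C9 at 1.59 Å (bond order 0.93), O3-C4 at 1.41 Å (1.01). From the point at 99% of that stretch the energy has 12.2 kcal/mol yet to fall to the minimum at the product end of the path. The calculation gives a -40.0 kcal/mol reaction energy between the minima at the two ends of the path, in electronic energy at B3LYP-D3(BJ)/def2-SVP in the gas phase.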